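In `CC(C)[c:6]1nc[cH:5][n:7][n:2]1.c1coc([C:9]#[CH:1])c1>>CC(C)[c:6]1nc[cH:5][cH:1][c:9]1-c1ccco1.[N:7]#[N:2]`, the bonds to be made are C6-C9 and C5-C1, and the bonds to be broken are C6-N2 and N7-C5. The step drawn here, read from left to right, is a Diels-Alder reaction of a triazine or pyridazine with an alkyne in which dinitrogen leaves in the same kinetic step. From the saddle point the path followed at this level leads down to the aromatic ring and dinitrogen and passes the bicyclic adduct's geometry without stopping at a minimum.

What are the two molecules on the left-hand side? The first, `CC(C)c1nccnn1`, is a triazine: a six-membered ring of three carbon atoms and three nitrogen atoms. The second, `C#Cc1ccco1`, is an alkyne with a furan ring at one end, the furan being a five-membered ring of four carbon atoms and one oxygen atom.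

Where do the reacting atoms lie in the triazine? C6 and C5 are linked through the ring in two ways, each with two atoms between them: one way runs through N2 and N7, the other through the third ring nitrogen and an unlabelled ring carbon.

What sits at the reacting atoms? C6 carries the isopropyl group and no hydrogen, while C5 carries a hydrogen. On the alkyne, C9 carries the furan ring, joined through the furan carbon next to the oxygen atom, and C1 is the terminal carbon with its hydrogen.

What stands on the product side? The larger product, `CC(C)[c:6]1nc[cH:5][cH:1][c:9]1-c1ccco1`, is a pyridine, with the isopropyl group on C6 and the furan ring on C9. From C6, its ring runs through the ring nitrogen, the unlabelled carbon, C5, C1 and C9. Four of these ring atoms come from the triazine and two from the alkyne. C9-C1, the triple bond of the alkyne, is a ring bond here. The other product, `[N:7]#[N:2]`, is dinitrogen, made of N2 and N7, and N2-N7, a ring bond in the triazine, is its triple bond.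

By reaction energy is meant the difference between the separate, relaxed molecules of the two sides; the comparison is of electronic energies in the gas phase; both levels are run on one set of geometries, from B3LYP-D3(BJ)/def2-SVP. The reaction energy of this step is -98.4 kcal/mol at M06-2X/def2-TZVP, -99.4 kcal/mol at ωB97M-V/def2-TZVP, a shift of -1.0 kcal/mol. In this class, with 296 steps counted, the median shift is -1.4 kcal/mol and eight of ten fall between -1.8 kcal/mol and -0.9 kcal/mol; among those counted, this step lies inside that span. Given a further step of the class, the reaction energy at ωB97M-V/def2-TZVP is estimated as the one at M06-2X/def2-TZVP less 1.4 kcal/mol, give or take 0.5 kcal/mol, as far as that span reaches from the median; the margin tells how well the one level can stand in for the other in this class, not how accurate either is. Applied to this step, the rule turns -98.4 kcal/mol into -99.8 kcal/mol (less 1.4 kcal/mol); the value computed at ωB97M-V/def2-TZVP is -99.4 kcal/mol, a gap of 0.4 kcal/mol, inside the margin; without the median shift the two values lie 1.0 kcal/mol apart.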